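Let us begin with what the forecaster could see. It had the drawn structures, the bonds that change, the level and the medium, and it had no number from any calculation. So we put on the board exactly what it had: `c1cc([C@H:3]([CH:9]=[CH2:2])[S:5][C:8]#[N:4])co1>>c1cc(/[CH:3]=[CH:9]/[CH2:2][N:4]=[C:8]=[S:5])co1`. As drawn, from left to right, this step is a [3,3]-sigmatropic rearrangement of an allylic cyanate or thiocyanate to an isocyanate or isothiocyanate.

Let us read the drawing slowly. C3 carries three things we care about: the furan ring, the sulfur S5 and the vinyl unit C9 and C2. S5 is bonded to the cyano carbon C8, and C8 to the nitrogen N4. In the product N4 sits on C2, the old terminal carbon of the alkene, and the furan ring sits on a carbon of the new double bond. So N4-C2 forms and S5-C3 breaks. On paper C9-C2 drops to a single bond, and C3-C9 rises to a double bond. At the other end of the chain C8-S5 rises to a double bond, and the triple bond N4-C8 becomes a double bond. Walking from C3 through C9, C2, N4, C8 and S5 and back to C3, we count a ring of six atoms.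

Now the reasoning from those structures alone. The forecaster reasoned that the furan ring on C3 would stabilise positive charge on the allyl fragment as sulfur departs. It inferred that S5-C3 could lengthen a good deal before N4-C2 had formed much. It expected N4-C2 to stay long at the saddle point and S5-C3 to stretch beyond a normal single bond. The forecaster argued that an isothiocyanate should be more stable than a thiocyanate and that the new double bond should conjugate with the furan ring. It concluded that the transition state should sit toward the reactant side. It expected the furan ring to bring the barrier down from that of a bare allyl thiocyanate.

Now we open the calculation, and we fix our ground: the setting, unless another is named: free energy (harmonic, 1 M), ωB97M-V/def2-TZVP//B3LYP-D3(BJ)/def2-SVP, the gas phase, with a barrier measured from the reactant at its lowest located minimum. For the climb from the reactant, the calculation finds a barrier that comes to 22.7 kcal/mol in free energy (harmonic, 1 M) above the reactant at its lowest located minimum at ωB97M-V/def2-TZVP//B3LYP-D3(BJ)/def2-SVP in the gas phase. The blind forecast of 24.0 kcal/mol for the barrier in free energy (harmonic, 1 M) above the reactant at its lowest located minimum at ωB97M-V/def2-TZVP//B3LYP-D3(BJ)/def2-SVP in the gas phase turned out 1.3 kcal/mol too high, which counts as a hit. Past the saddle point comes a reaction energy of -7.5 kcal/mol in free energy (harmonic, 1 M) between the reactant and the product, each at its lowest located minimum at ωB97M-V/def2-TZVP//B3LYP-D3(BJ)/def2-SVP in the gas phase.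

Next, the geometry of the saddle point. For the new bond, the optimised structure has an N4-C2 distance of 2.26 Å at the transition state, and the path ends with an N4-C2 distance of 1.43 Å at the product end of the path. The blind forecast of 2.30 Å for N4-C2 at the transition state turned out 0.04 Å too long, which counts as a hit. The old bond starts from an S5-C3 distance of 1.91 Å at the reactant end of the path and reaches an S5-C3 distance of 2.70 Å at the transition state. The forecast of 2.45 Å for S5-C3 turned out 0.25 Å too short.

How far has each bond come? We settle our terms here: by bond order is meant the Wiberg bond order in the IAO basis, by charge the IAO charge, at B3LYP-D3(BJ)/def2-SVP. The two bonds in play show an N4-C2 bond order of 0.23 at the transition state and an S5-C3 bond order of 0.26. Along the cyano side of the ring we find a C8-S5 bond order of 1.50 and an N4-C8 bond order of 2.43. Along the allyl side we find a C3-C9 bond order of 1.41 and a C9-C2 bond order of 1.51.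

Now the charges, each atom at both points. The sulfur carries 0.20 e on S5 at the reactant end of the path and -0.05 e on S5 at the transition state. The nitrogen carries -0.23 e on N4 at the reactant end of the path and -0.31 e on N4 at the transition state. The carbon losing the sulfur carries -0.14 e on C3 at the reactant end of the path and -0.05 e on C3 at the transition state. The terminal carbon carries -0.26 e on C2 at the reactant end of the path and -0.15 e on C2 at the transition state.

What is the motion across the saddle point? The calculation has a single imaginary frequency of 197i cm-1. N4-C2 makes up 76% of the stretching of the two forming and breaking bonds in the imaginary mode, and S5-C3 makes up 24% of the stretching of the two forming and breaking bonds in the imaginary mode.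

Finally, we place the saddle point along the path. N4-C2 has covered 23% of the way to its product bond order at the transition state, and S5-C3 has covered 70% of the way to its product bond order. Along the path S5-C3 changes before N4-C2. On average the two forming and breaking bonds stand at 47% of their change in bond order at the transition state. The blind forecast that the transition state would be early does not hold: the saddle point is central.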